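`CC[C+]([CH:9]=[CH2:4])/[CH:5]=[CH:7]/F`

The bonds to make and to change here are C4-C7, C4-C9 and C5-C7, in this reaction: `CC[C+]([CH:9]=[CH2:4])/[CH:5]=[CH:7]/F>>CCC1=[CH:5][C@@H:7](F)[CH2:4][CH+:9]1`. The step drawn here, read from left to right, is a 4 pi electrocyclic ring closure of a pentadienyl cation.

The reactant is an open-chain cation. The formal positive charge sits on a central carbon that carries no label, and that carbon bears three groups. One is an ethyl group, which has no labelled atom. The second is a vinyl group: C9 is attached to the central carbon and bears one hydrogen, and C4 is its methylene end, with two hydrogens. A double bond joins C9 and C4. The third group is a fluorovinyl group: C5 is attached to the central carbon and bears one hydrogen, and C7 is its far end, with one hydrogen and one fluorine. A double bond joins C5 and C7. Read along the chain, the carbons run C4, C9, the central carbon, C5, C7, and three carbons separate C4 from C7.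

The new bond is C4-C7, joining the two ends of that chain. C4-C9 drops to a single bond, and C5-C7 drops to a single bond. The product holds a five-membered carbon ring. In that ring C4 is a methylene carbon and C7 is a drawn stereocentre that keeps its fluorine and hydrogen. A new double bond joins C5 to the carbon with the ethyl group, and C9, with its one hydrogen, now bears the formal positive charge.

Both barriers are electronic energies in the gas phase, counted from the reactant at its lowest located minimum, on geometries from B3LYP-D3(BJ)/def2-SVP. This step's barrier is 13.0 kcal/mol at B3LYP-D3(BJ)/def2-SVP and 9.5 kcal/mol at ωB97M-V/def2-TZVP: it moves by -3.5 kcal/mol. In its class, 188 steps computed alike, the same change comes to -2.1 kcal/mol in the median and to between -4.1 kcal/mol and -0.4 kcal/mol in eight of ten: this step lies inside that span. Add the class's median to a barrier at B3LYP-D3(BJ)/def2-SVP: in eight of ten or more of these steps the sum lay within 2.0 kcal/mol of the barrier at ωB97M-V/def2-TZVP; on a next step of the class allow for as much. For this step too the sum came within the allowance: 10.9 kcal/mol, 1.4 kcal/mol from its barrier at ωB97M-V/def2-TZVP; without the median added the miss is 3.5 kcal/mol; this step is itself among the 188 steps counted.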